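Here is the step as drawn: `[H]/N=[C:1](/[NH:3][OH:4])[CH2:7]N>>N=[C:1]=[N:3][CH2:7]N.[OH2:4]`. The forecaster thought first of one concerted shift of C7 from C1 to N3 during the loss of water. I read the drawing myself before going on. C1 carries the imine nitrogen, N3 and C7. N3 carries H3 and the hydroxyl oxygen O4. C7 carries the amine nitrogen. Two bonds form: O4-H3 and C7-N3. Three break: N3-H3, C7-C1 and N3-O4. N3-C1 rises to a double bond. That is my map.

The forecaster reasoned that the departing oxygen would leave N3 electron-poor. It reasoned that a saturated carbon would migrate reluctantly, because it could not stabilise a bridged arrangement by delocalization, but that premise is probably mistaken for C7, whose amine nitrogen has a lone pair that can lend such stabilisation. The forecaster thought that the three-center path for H3 from N3 to O4 would be demanding. The forecaster argued that a neutral path with no proton relay would be costly. The forecaster inferred a value for the barrier from these costs. The forecaster expected N3-O4 to be considerably stretched at the saddle, since charge should build on N3 before the carbon migrates. The forecaster expected H3 to stand between N3 and O4 and a little nearer to N3. The forecaster pictured C7-C1 partly broken and C7-N3 partly formed, so it judged the saddle central.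

Now I take the energy. Energies are given in electronic energy at ωB97M-V/def2-TZVP//B3LYP-D3(BJ)/def2-SVP in the gas phase, unless something else is named, and a barrier is counted from the minimum at the reactant end of the path. The calculation arrives at a 63.9 kcal/mol barrier in electronic energy above the minimum at the reactant end of the path at ωB97M-V/def2-TZVP//B3LYP-D3(BJ)/def2-SVP in the gas phase. The blind forecast of 41.0 kcal/mol for the barrier in electronic energy above the minimum at the reactant end of the path at ωB97M-V/def2-TZVP//B3LYP-D3(BJ)/def2-SVP in the gas phase was 22.9 kcal/mol too low. The computed balance of the whole step is a -25.8 kcal/mol reaction energy in electronic energy between the minima at the two ends of the path at ωB97M-V/def2-TZVP//B3LYP-D3(BJ)/def2-SVP in the gas phase.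

Next I go to the atoms. For N3-H3 the optimised structure has an N3-H3 distance of 1.02 Å at the reactant end of the path and an N3-H3 distance of 1.26 Å at the transition state. The forecast of 1.20 Å for N3-H3 was 0.06 Å too short, which counts as a hit. The receiving bond is O4-H3, computed with an O4-H3 distance of 1.14 Å and an O4-H3 distance of 0.98 Å at the product end of the path. The guess that H3 would stand a little nearer to N3 does not hold: at the transition state it is nearer to O4. Now the bond that releases the oxygen. Here the calculation has an N3-O4 distance of 1.40 Å at the reactant end of the path and an N3-O4 distance of 1.79 Å at the transition state. The forecast of 1.95 Å for N3-O4 was 0.16 Å too long. The carbon comes next. At the old bond I find a C7-C1 distance of 1.53 Å at the reactant end of the path and a C7-C1 distance of 1.58 Å at the transition state. The new bond shows a C7-N3 distance of 2.34 Å and a C7-N3 distance of 1.48 Å at the product end of the path.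

One convention before I go on: by bond order is meant the Wiberg bond order in the IAO basis, by charge the IAO charge, at B3LYP-D3(BJ)/def2-SVP. I also want N3-C1, which carries a bond order of 1.24 for N3-C1 at the transition state. Now the progress of each bond. N3-H3 stands at 56% of its change in bond order, and O4-H3 stands at 55% of its change in bond order. N3-O4 stands at 26% of its change in bond order. C7-C1 stands at 9% of its change in bond order, and C7-N3 stands at 3% of its change in bond order. The several forming and breaking bonds have made 30% of their change in bond order on average. The evenness of the step comes out as a synchronicity of 0.57 at the transition state. The blind forecast that the transition state would be central does not hold: the saddle point is early.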